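Start with what sits on the reacting atoms. In `Clc1ccccc1[C:9]#[N+:6][O-:3]`, C9 carries a benzene ring with a chlorine on the ring carbon next to the point of attachment, and C9 is triply bonded to N6, which carries O3. N6 has the formal plus charge and O3 the formal minus. In `N#C[C:7]#[C:8]C#N`, C7 and C8 share a triple bond, and each of them bears a cyano group. The two molecules are identical at neither end, but the alkyne has the same group on both of its carbons.

The step as drawn is `Clc1ccccc1[C:9]#[N+:6][O-:3].N#C[C:7]#[C:8]C#N>>N#C[c:7]1[c:9](-c2ccccc2Cl)[n:6][o:3][c:8]1C#N`. Two new bonds form, C9-C7 and O3-C8, in the same step. The product ring has five atoms: C7, C9, N6, O3 and C8.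

The step drawn here, read from left to right, is a 1,3-dipolar cycloaddition of a nitrile oxide to an alkyne.

From the structures one would expect the two cyano groups to leave the alkyne short of electrons. The forecaster reasoned that the filled orbital of the dipole would donate into the low empty orbital of the alkyne, and that this pairing should lower the barrier. The chlorine-bearing ring on C9 should add a slight cost, and its conjugation with the dipole should temper the reactivity. The forecaster also reasoned that two pi bonds would give way to two sigma bonds. It thought the closed ring of the product would add to the energy released, and the groups on that ring should take a little of it back.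

The setting, unless another is named: electronic energy, ωB97M-V/def2-TZVP//B3LYP-D3(BJ)/def2-SVP, the gas phase, with a barrier measured from the separated molecules.

For the climb to the saddle point, the calculation gives a 9.5 kcal/mol barrier above the separated molecules, in electronic energy at ωB97M-V/def2-TZVP//B3LYP-D3(BJ)/def2-SVP in the gas phase. The blind forecast of 12.0 kcal/mol for the barrier in electronic energy above the separated molecules at ωB97M-V/def2-TZVP//B3LYP-D3(BJ)/def2-SVP in the gas phase lies 2.5 kcal/mol over the calculated value.

Zero-point energy is the vibrational energy that a molecule keeps even at absolute zero. With that term included, next comes a 9.8 kcal/mol barrier above the separated molecules, in electronic energy with zero-point energy at ωB97M-V/def2-TZVP//B3LYP-D3(BJ)/def2-SVP in the gas phase. Enthalpy brings a 9.4 kcal/mol barrier above the separated molecules, in enthalpy at ωB97M-V/def2-TZVP//B3LYP-D3(BJ)/def2-SVP in the gas phase. Free energy is the kind a chemist planning a reaction cares about, and here it stands at a 20.9 kcal/mol barrier above the separated molecules, in free energy (harmonic, 1 atm) at ωB97M-V/def2-TZVP//B3LYP-D3(BJ)/def2-SVP in the gas phase. Going from electronic energy to free energy (harmonic, 1 atm) at B3LYP-D3(BJ)/def2-SVP in the gas phase raises the barrier, counted from the separated molecules, by 11.4 kcal/mol. Treating the low modes differently yields a 21.7 kcal/mol barrier above the separated molecules, in free energy (low modes after Grimme, 1 atm) at ωB97M-V/def2-TZVP//B3LYP-D3(BJ)/def2-SVP in the gas phase. A change of standard state gives a 19.0 kcal/mol barrier above the separated molecules, in free energy (harmonic, 1 M) at ωB97M-V/def2-TZVP//B3LYP-D3(BJ)/def2-SVP in the gas phase. With both treatments in place, the calculation arrives at a 19.8 kcal/mol barrier above the separated molecules, in free energy (low modes after Grimme, 1 M) at ωB97M-V/def2-TZVP//B3LYP-D3(BJ)/def2-SVP in the gas phase.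

All of these count from the separated molecules. The two partners can also sit together in a complex at the reactant end of the path, and that minimum is a starting point of its own. From there, the calculation has a 15.1 kcal/mol barrier above the complex of the two partners, in electronic energy at ωB97M-V/def2-TZVP//B3LYP-D3(BJ)/def2-SVP in the gas phase. The free-energy figure from the same start is a 17.2 kcal/mol barrier above the complex of the two partners, in free energy (harmonic, 1 M) at ωB97M-V/def2-TZVP//B3LYP-D3(BJ)/def2-SVP in the gas phase. Counted from the complex of the two partners the barrier in electronic energy at B3LYP-D3(BJ)/def2-SVP in the gas phase is 7.7 kcal/mol higher than counted from the separated molecules. Keep basis-set superposition in mind: with a double-zeta basis, partners that sit close use each other's basis functions, so the complex and the saddle point both come out a few kcal/mol too low relative to the separated molecules.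

Now to where the step leads. The path ends with a -75.9 kcal/mol reaction energy between the minima at the two ends of the path, in electronic energy at ωB97M-V/def2-TZVP//B3LYP-D3(BJ)/def2-SVP in the gas phase. Beside it stands a -64.6 kcal/mol reaction energy between the minima at the two ends of the path, in electronic energy at B3LYP-D3(BJ)/def2-SVP in the gas phase. The molecules apart show a -81.5 kcal/mol reaction energy between the separate, relaxed molecules of the two sides, in electronic energy at ωB97M-V/def2-TZVP//B3LYP-D3(BJ)/def2-SVP in the gas phase. The blind forecast of -65.0 kcal/mol for the reaction energy in electronic energy between the separate, relaxed molecules of the two sides at ωB97M-V/def2-TZVP//B3LYP-D3(BJ)/def2-SVP in the gas phase lies 16.5 kcal/mol over the calculated value.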